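Bonds to make in `C1CC1[C:2]([CH:8]=[CH2:5])=[O:3].C1[CH:4]=[CH:1]1>>C1CC1[C:2]1=[CH:8][CH2:5][C@H:4]2C[C@H:1]2[O:3]1`: C5-C4 and O3-C1, the two new links between the two molecules. Nothing breaks outright. Four other bonds change order in the same step, and I'll go through those once the molecules are straight.

Left molecule: a ketone. C2 is the carbonyl carbon, double-bonded to O3. On one side it carries a cyclopropyl ring, on the other a vinyl group, with C8 as the inner vinyl carbon and C5 as the terminal methylene end. Right molecule: cyclopropene, a three-membered ring made of C4, C1 and one unlabelled methylene carbon, with the double bond between C4 and C1.

As drawn, from left to right, this step is a hetero-Diels-Alder reaction of a heterodiene with an alkene.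

Mapping that onto the atoms: the four-atom chain O3, C2, C8, C5 is the heterodiene, and the C4-C1 double bond is the alkene. The chain's two ends are where the new bonds go. C5 bonds to C4, and O3 bonds to C1. Inside the chain the bonding shifts: C8-C2 rises to a double bond, while C5-C8 drops to a single bond and C2-O3 drops to a single bond. In the alkene, C4-C1 drops to a single bond.

What sits at the reacting atoms, as drawn: C2 bears the cyclopropyl ring, and that ring's three carbons are untouched in the step. C8 bears one hydrogen and C5 bears two. O3 has no substituent of its own. C4 and C1 carry identical substituents, one hydrogen each plus the shared methylene carbon that closes the three-membered ring.

The product is a bicycle. Its six-membered ring runs O3, C2, C8, C5, C4, C1 and back to O3, with one carbon-carbon double bond, between C2 and C8, and the cyclopropyl ring still on C2. O3 now joins C2 and C1 as a ring ether oxygen. C5 is a ring methylene. The three-membered ring from cyclopropene survives and shares the C4-C1 bond with the new ring, and C4 and C1 are drawn as stereocentres.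

At the saddle point the reacting atoms form a ring of six atoms, and the shape of the transition state is endo.

Counted from the complex of the two partners, the energies are electronic, at B3LYP-D3(BJ)/def2-SVP in the gas phase; how far a bond has come is measured by the share made of its change in Wiberg bond order from end to end of the path. 10.6 kcal/mol is the barrier, -49.4 kcal/mol the reaction energy. The saddle point in numbers: C5-C4 2.12 Å (bond order 0.38) and O3-C1 2.27 Å (bond order 0.21). On the mean the two forming bonds have come 29% of their way at the saddle point; the 165 steps of its class computed alike show a median of 35%, eight of ten between 28% and 42%: this step lies at the lower edge of that span, within a point of its end. These steps split at their median reaction energy, -29.0 kcal/mol: the more downhill half has its saddle points at a median of 30%, the other half at 39%: in this class the bonds have come less far at the saddle points of the more downhill steps; this step is of the more downhill half. Beside two other classes computed alike, from the most downhill on, each with its median reaction energy and the median of how far the bonds have come at its saddle points: a 1,3-dipolar cycloaddition of an azide to an alkyne, 145 steps: -66.6 kcal/mol, 22%; this step's class, 165 steps: -29.0 kcal/mol, 35%; a cheletropic loss of carbon monoxide from a cyclic ketone to a diene, 333 steps: +28.4 kcal/mol, 58%. Over the steps of this step's class the bond in C5-C4's place is the further along at the saddle point in 63 of every 100, the one in O3-C1's place in 0; in 37 the two are level or no call can be made; in this step C5-C4 is the further along. Within 7 points of the median of this step's class: there lie eight of ten or more of its steps, and so much a next step of the class has to allow for; less far the more downhill that next step is.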